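In `CC(C)[C:6](=[O:10])[CH:1]=[C:9]=[O:7].[CH:5]#[CH:4]>>CC(C)[c:6]1[o:10][cH:5][cH:4][c:9](=[O:7])[cH:1]1`, which bonds have to be made and broken, and what does the drawing show at each reacting atom?

The step drawn here, read from left to right, is a [4+2] cycloaddition of an alpha-oxoketene with an alkyne to a 4H-pyran-4-one.

Two bonds have to be made: O10-C5 and C9-C4. No pair of atoms bonded on the left stands unbonded on the right, so nothing is broken outright, and the other changes are changes of bond order.

The left side holds two molecules. The first is `CC(C)[C:6](=[O:10])[CH:1]=[C:9]=[O:7]`, an open chain in which the ketone oxygen O10 and the ketene carbon C9 are the two ends of the four-atom stretch O10, C6, C1, C9. The second is acetylene, `[CH:5]#[CH:4]`, whose carbons C5 and C4 each carry one hydrogen. The right side holds one molecule, `CC(C)c1cc(=O)cco1`, with a six-membered ring containing one oxygen.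

O10 is the ketone oxygen on the left and the ring oxygen on the right, and O10-C6 drops to a single bond. C6-C1 rises to a double bond. C1-C9 drops to a single bond. C5-C4 is a triple bond on the left and a double bond on the right. The isopropyl group stands on C6, and C1 bears one hydrogen. O7 stands on C9 as the ketone oxygen of the ring.

Geometries, harmonic frequencies and energies are all computed at B3LYP-D3(BJ)/def2-SVP in the gas phase; throughout this class two molecules become one; each reaction energy is the difference between the separate, relaxed molecules of the two sides: what the product side has, less what the reactant side has. The correction of this step is +6.4 kcal/mol: its reaction energy is -64.9 kcal/mol in electronic energy and -58.5 kcal/mol with zero-point energy. Every vibration keeps some energy even at absolute zero, its zero-point energy; one molecule made from two has more vibrations than the two had together. Over 22,029 computed steps of every class in which two molecules become one (up to 28 non-hydrogen atoms), +4.5 kcal/mol is the median correction, and from +3.4 kcal/mol to +5.6 kcal/mol lie four in five; where no class is known, add 4.5 kcal/mol to the electronic reaction energy and keep a margin of 1.1 kcal/mol. That margin comes from the classes counted, most of them cycloadditions, and holds less often outside them. In this class by itself 277 steps are counted: a median correction of +5.6 kcal/mol, with four in five from +5.1 kcal/mol to +6.2 kcal/mol; this step lies over that range. On a further step of the class the estimate of the reaction energy with zero-point energy is its electronic reaction energy plus 5.6 kcal/mol, give or take 0.6 kcal/mol (how far that range reaches from its median); the margins told here describe the correction's spread, not the reaction energy's accuracy. For this step the count of molecules alone leads to -60.4 kcal/mol, the calculation to -58.5 kcal/mol: a gap of 1.9 kcal/mol, outside the count's margin of 1.1 kcal/mol. With the class's median instead, -64.9 kcal/mol plus 5.6 kcal/mol makes -59.3 kcal/mol, 0.8 kcal/mol away from the computed -58.5 kcal/mol, outside the class's margin of 0.6 kcal/mol; on this step the class's rule is the closer of the two.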